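How does this alkene react with this amidine, and in what order do its bonds change?

Good question. The drawing already tells you a lot, and the groups come first: `C[C:2](=[CH2:8])[CH3:7].C/[N:9]=[CH:3]/N>>C[NH:9][CH:3](N)[CH2:8][C:2](C)=[CH2:7]`. On the alkene side, C2 carries a methyl group and the carbon C7, itself a methyl carbon that holds H7, and C2 is double-bonded to the methylene end C8. On the amidine side, C3 carries an amino group and a hydrogen, and it is double-bonded to N9, which carries a methyl group. Read across the arrow and you can name what must happen. C3-C8 forms, N9-H7 forms and C7-H7 breaks. C2-C8 drops to a single bond, C7-C2 rises to a double bond, and C3-N9 drops to a single bond. The reacting atoms form a ring of six atoms at the transition state.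

Now for the reasoning one could do from these structures alone. The forecaster reasoned that the amino group on C3 would donate its lone pair into the carbon-nitrogen double bond and make C3 a weak electrophile. It thought the alkene plain and unactivated. The forecaster concluded that such a pair should react slowly, since the carbon-carbon pi bond and a strong carbon-hydrogen bond would have to go before the new bonds repay them. It reasoned that C3-C8 should change before N9-H7, since methyl groups on C2 would ease the positive charge building there. It reasoned that N9 would then take H7. The forecaster pictured partners that would distort considerably to reach a product-like ring, and it expected a late transition state. It expected a path in one stage with a single barrier.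

Now follow the path from the reactant end. From here on, the level is B3LYP-D3(BJ)/def2-SVP in the gas phase and the energies are given in electronic energy, unless something else is named; a barrier is counted from the complex of the two partners. By bond order is meant the Wiberg bond order in the IAO basis, by charge the IAO charge. Keep your eye on H7 and on C3-C8: 2% into the stretch of the path in which the bonds change, the electronic energy at B3LYP-D3(BJ)/def2-SVP in the gas phase stands at 11.1 kcal/mol above the complex of the two partners; C3-C8 is 2.61 Å long (bond order 0.04), N9-H7 is 1.89 Å long (0.07), C7-H7 is 1.12 Å long (0.87).

Where does the transition state lie? The transition state comes at 38% of the stretch of the path in which the bonds change. On that position, the blind forecast that the transition state would be late does not hold: judged by how far the bond changes have come, the transition state is central. How high does it stand? The calculation gives a barrier of 34.0 kcal/mol in electronic energy above the complex of the two partners at B3LYP-D3(BJ)/def2-SVP in the gas phase. The second estimate is a barrier of 40.3 kcal/mol in electronic energy above the complex of the two partners at ωB97M-V/def2-TZVP//B3LYP-D3(BJ)/def2-SVP in the gas phase. The blind forecast of 34.0 kcal/mol for the barrier in electronic energy above the complex of the two partners at B3LYP-D3(BJ)/def2-SVP in the gas phase was exactly right, which counts as a hit.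

Do the bonds change together or one after the other? The blind forecast that C3-C8 would change before N9-H7 along the path does not hold: along the path N9-H7 changes before C3-C8. Bond by bond, N9-H7 is half changed at 33% of the stretch of the path in which the bonds change, and C3-C8 is half changed at 55% of that stretch. Along the path C7-H7 and N9-H7 change together, and along the path C3-C8 lags behind C7-H7. The blind forecast that the path would run in one stage holds: the path has a single stage.

Then turn to N9-H7 and C3-C8 once more: 98% into the stretch of the path in which the bonds change, the electronic energy at B3LYP-D3(BJ)/def2-SVP in the gas phase stands at 11.9 kcal/mol above the complex of the two partners; C3-C8 is 1.71 Å long (bond order 0.86), N9-H7 is 1.02 Å long (0.87), C7-H7 is 2.13 Å long (0.03). The point at 98% of that stretch is not the path's end: its energy stands 13.4 kcal/mol above the minimum at the product end of the path. For the whole step the calculation finds a -1.5 kcal/mol reaction energy in electronic energy between the minima at the two ends of the path at B3LYP-D3(BJ)/def2-SVP in the gas phase.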